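`N#CC[C@H:2]([C:9](=[O:7])[O-:3])[N+:6](=O)[O-]`

The reacting carbon C2 carries four groups: a hydrogen, a cyanomethyl chain, a nitro group bound through N6 and a carboxylate bound through C9. The negative charge of the carboxylate is drawn on O3, and N6 bears the positive charge of the nitro group. The step as drawn is `N#CC[C@H:2]([C:9](=[O:7])[O-:3])[N+:6](=O)[O-]>>N#CC[CH:2]=[N+:6]([O-])[O-].[C:9](=[O:7])=[O:3]`. As drawn, from left to right, this step is a loss of carbon dioxide from a nitroacetate anion. C9-C2 breaks. O3-C9 rises to a double bond in the carbon dioxide, and C2-N6 rises to a double bond in the fragment that keeps the cyano group, where the double bond from N6 to oxygen drops to a single bond. Both oxygens on N6 in that fragment are drawn with a negative charge. How high is the barrier of this step? How far does that height depend on the kind of energy quoted, on the level of theory and on the surrounding medium? Where does the path end?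

Unless the sentence names something else, read every energy as electronic energy at ωB97M-V/def2-TZVP on geometries from B3LYP-D3(BJ)/ma-def2-SVP (with p functions on hydrogen) in a conductor-like polarizable continuum model of water and every barrier as measured from the reactant at its lowest located minimum; the geometries were optimised in that medium too. The calculation finds a 16.6 kcal/mol barrier in electronic energy above the reactant at its lowest located minimum at ωB97M-V/def2-TZVP//B3LYP-D3(BJ)/ma-def2-SVP (with p functions on hydrogen) in a conductor-like polarizable continuum model of water. Zero-point energy is the vibrational energy that a molecule retains even in its ground vibrational state. With that term the figure becomes a 14.6 kcal/mol barrier in electronic energy with zero-point energy above the reactant at its lowest located minimum at ωB97M-V/def2-TZVP//B3LYP-D3(BJ)/ma-def2-SVP (with p functions on hydrogen) in a conductor-like polarizable continuum model of water. Enthalpy brings a 14.9 kcal/mol barrier in enthalpy above the reactant at its lowest located minimum at ωB97M-V/def2-TZVP//B3LYP-D3(BJ)/ma-def2-SVP (with p functions on hydrogen) in a conductor-like polarizable continuum model of water. Free energy then gives a 14.0 kcal/mol barrier in free energy (harmonic, 1 atm) above the reactant at its lowest located minimum at ωB97M-V/def2-TZVP//B3LYP-D3(BJ)/ma-def2-SVP (with p functions on hydrogen) in a conductor-like polarizable continuum model of water. The treatment of the low modes brings a 14.1 kcal/mol barrier in free energy (low modes after Grimme, 1 atm) above the reactant at its lowest located minimum at ωB97M-V/def2-TZVP//B3LYP-D3(BJ)/ma-def2-SVP (with p functions on hydrogen) in a conductor-like polarizable continuum model of water. The other standard state comes with a 14.0 kcal/mol barrier in free energy (harmonic, 1 M) above the reactant at its lowest located minimum at ωB97M-V/def2-TZVP//B3LYP-D3(BJ)/ma-def2-SVP (with p functions on hydrogen) in a conductor-like polarizable continuum model of water and a 14.1 kcal/mol barrier in free energy (low modes after Grimme, 1 M) above the reactant at its lowest located minimum at ωB97M-V/def2-TZVP//B3LYP-D3(BJ)/ma-def2-SVP (with p functions on hydrogen) in a conductor-like polarizable continuum model of water.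

What do other levels give for the same saddle point? On the geometries optimised at B3LYP-D3(BJ)/ma-def2-SVP (with p functions on hydrogen), the saddle point's and those of the minima on both sides, the barrier in electronic energy above the reactant at its lowest located minimum in a conductor-like polarizable continuum model of water comes to 13.5 kcal/mol at B3LYP-D3(BJ)/ma-def2-SVP (with p functions on hydrogen), 11.4 kcal/mol at B3LYP-D3(BJ)/def2-TZVP, 15.1 kcal/mol at M06-2X/def2-TZVP and 16.6 kcal/mol at ωB97M-V/def2-TZVP. And the medium around the anion? Going from the gas phase to a conductor-like polarizable continuum model of water at B3LYP-D3(BJ)/ma-def2-SVP (with p functions on hydrogen), both on the geometries optimised in a conductor-like polarizable continuum model of water, in electronic energy, raises the barrier, counted from the reactant at its lowest located minimum, by 3.1 kcal/mol. Next, going from the gas phase to a conductor-like polarizable continuum model of acetonitrile at B3LYP-D3(BJ)/ma-def2-SVP (with p functions on hydrogen), both on the geometries optimised in a conductor-like polarizable continuum model of water, in electronic energy, raises the barrier, counted from the reactant at its lowest located minimum, by 3.1 kcal/mol. Last, going from the gas phase to a conductor-like polarizable continuum model of dichloromethane at B3LYP-D3(BJ)/ma-def2-SVP (with p functions on hydrogen), both on the geometries optimised in a conductor-like polarizable continuum model of water, in electronic energy, raises the barrier, counted from the reactant at its lowest located minimum, by 2.9 kcal/mol.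

Where does the step lead? The same path shows an 8.9 kcal/mol reaction energy in electronic energy between the minima at the two ends of the path at B3LYP-D3(BJ)/ma-def2-SVP (with p functions on hydrogen) in a conductor-like polarizable continuum model of water. The path ends with a 9.8 kcal/mol reaction energy in electronic energy between the minima at the two ends of the path at ωB97M-V/def2-TZVP//B3LYP-D3(BJ)/ma-def2-SVP (with p functions on hydrogen) in a conductor-like polarizable continuum model of water.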